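`COC(=O)O[C:6]1=[CH:11][CH2:4][CH:5]=[C:2](C)[CH2:10]1`

A methyl carbonate group, joined through one of its oxygens, stands on ring carbon C6, and a methyl group stands on ring carbon C2; both of these carbons lie next to C10, one of the two reacting carbons. The step as drawn is `COC(=O)O[C:6]1=[CH:11][CH2:4][CH:5]=[C:2](C)[CH2:10]1>>COC(=O)O[c:6]1[cH:11][cH:4][cH:5][c:2](C)[cH:10]1.[H][H]`. As drawn, from left to right, this step is a loss of dihydrogen from a cyclohexa-1,4-diene to an arene. The left side is one molecule, `COC(=O)O[C:6]1=[CH:11][CH2:4][CH:5]=[C:2](C)[CH2:10]1`, a ring of six carbons that carries those two groups. The right side is two molecules: `COC(=O)O[c:6]1[cH:11][cH:4][cH:5][c:2](C)[cH:10]1`, a benzene ring bearing the methyl carbonate group and the methyl group, and `[H][H]`, dihydrogen. The one new bond is H4-H10, between two hydrogens that start on different ring carbons. Gone are C4-H4 and C10-H10. C4 and C10 each carry two hydrogens on the left and one on the right. They stand opposite each other in the ring, with two ring carbons between them each way round. No group stands next to C4. C4-C11, C4-C5, C6-C10 and C10-C2, drawn single on the left, each gain double-bond character in the arene. C11-C6 and C2-C5 are drawn double on the left and are ring bonds of that arene on the right. Geometries, harmonic frequencies and energies are all computed at B3LYP-D3(BJ)/def2-SVP in the gas phase; each reaction energy is the difference between the separate, relaxed molecules of the two sides: what the product side has, less what the reactant side has; throughout this class one molecule becomes two; free energies are for ideal gases at 298.15 K, each species at 1 atm. The electronic reaction energy of this step, 1.5 kcal/mol, becomes -13.7 kcal/mol in free energy: the correction amounts to -15.2 kcal/mol. The entropy term alone comes to -9.4 kcal/mol: two molecules move and turn freely where one did, and what was vibration is now free motion; zero-point energy and thermal enthalpy make up the other -5.8 kcal/mol of the correction. For the 8,144 computed steps of whatever class in which one molecule becomes two, the largest with 24 non-hydrogen atoms, -15.1 kcal/mol is the median correction, and from -17.1 kcal/mol to -13.3 kcal/mol lie four in five; so a step of no known class is estimated by its electronic reaction energy less 15.1 kcal/mol, with 2.0 kcal/mol as the margin. The margin is too narrow for some kinds of splitting, though, which take off about 18 kcal/mol. Within the class, over 117 counted steps, the correction has its median at -13.8 kcal/mol; -15.3 kcal/mol to -13.3 kcal/mol holds four of five; this step lies inside that range. The reaction energy in free energy of a further step of this class is estimated by its electronic reaction energy less 13.8 kcal/mol, the margin being 1.5 kcal/mol, as far as that range reaches from the median; both margins are on the correction between the two kinds of energy, neither on the level's own error. The coarser rule, worked on this step, gives -13.6 kcal/mol where the calculation has -13.7 kcal/mol: 0.1 kcal/mol apart, inside the coarser rule's margin of 2.0 kcal/mol. With the class's median instead, 1.5 kcal/mol less 13.8 kcal/mol makes -12.3 kcal/mol, 1.4 kcal/mol away from the computed -13.7 kcal/mol, inside the class's margin of 1.5 kcal/mol; the nearer estimate is the coarser one.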